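Start with what the forecaster had in front of it, the same drawing you have now: `COc1ccc(C(=O)Cc2cc3c([c:6]([O-:2])c2)C(=O)CC(C)(C)O3)cc1.CNC(=O)[CH2:1][Cl:8]>>CNC(=O)[CH2:1][O:2][c:6]1cc(CC(=O)c2ccc(OC)cc2)cc2c1C(=O)CC(C)(C)O2.[Cl-:8]`. It saw the structures and the bonds that change. It saw no number from the calculation, so everything you hear first is reasoning alone. The calculation used OrbMol v2, a neural network potential.

The reaction is an SN2 attack on an alkyl halide by an aryloxide.

What can you read off the drawing yourself? On the left, O2 carries the negative charge and sits on C6 of the ring. C1 is the methylene carbon between the amide carbonyl and Cl8. Two changes are marked: O2-C1 forms and C1-Cl8 breaks.

How high should the climb be? The forecaster reasoned that the ring and its ketone would spread the charge of O2 and weaken it as a nucleophile. It thought the amide carbonyl next to C1 would make that carbon more electrophilic. The forecaster expected the electronic energy of the transition state to lie above the separated molecules. It reasoned that bringing two molecules together would add a free energy cost on top.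

And the lengths? The forecaster reasoned from a stabilised oxygen nucleophile and a good chloride leaving group. It expected O2-C1 at the transition state to lie well beyond its final length. It also expected C1-Cl8 to be clearly stretched.

Now the calculation. A word on the setting: gas-phase free energy (Grimme, 1 atm) is meant, and barriers count from the separated molecules, save where noted.

Begin with the overall balance: the step carries a reaction energy of 4.4 kcal/mol, between the separate, relaxed molecules of the two sides. Only one starting conformer was followed. And how high is the saddle point? The climb comes out as a 14.7 kcal/mol barrier. The blind forecast of 16.0 kcal/mol for the barrier was 1.3 kcal/mol too high, which counts as a hit.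

What does the saddle point look like? You need one more term before the bonds: charges and Wiberg bond orders are those of GFN2-xTB. Take the charge on the two partners. The substrate has given up charge at the transition state, and the chloroacetamide has taken up charge at the transition state. For the bonds, the optimised structure has an O2-C1 bond order of 0.36 at the transition state and a C1-Cl8 bond order of 0.45, beside a C6-O2 bond order of 1.36.

What of the new bond in real distance? You can set O2-C1 at 1.42 Å at the product end of the path beside O2-C1 at 2.00 Å at the transition state. On that distance, the forecast of 1.95 Å for O2-C1 was 0.05 Å too short, which counts as a hit.

And the bond that breaks? Here the calculation has C1-Cl8 at 1.78 Å at the reactant end of the path and C1-Cl8 at 2.29 Å at the transition state. The forecast of 2.22 Å for C1-Cl8 was 0.07 Å too short, which counts as a hit. The potential learned from ωB97M-V/def2-TZVPD. In a polar solvent, which stabilises the halide ion, such an alkylation as a rule runs downhill; the uphill reaction energy holds for the gas phase.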